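`CC(C)/[CH:1]=[S+:7]/[O-:6].c1ccc([C:2]#[CH:4])nc1>>CC(C)[C@H:1]1[S:7][O:6][CH:4]=[C:2]1c1ccccn1`

`CC(C)/[CH:1]=[S+:7]/[O-:6].CC(C)(C)[C:2]#[CH:4]>>CC(C)[C@H:1]1[S:7][O:6][CH:4]=[C:2]1C(C)(C)C`

Each of the two reactions drawn here, read from left to right, is a 1,3-dipolar cycloaddition of a sulfine (a thiocarbonyl oxide) to an alkyne.

The single change between the two structures is the group on C2: the 2-pyridyl member carries a pyridine ring there, joined through the ring carbon next to the nitrogen, and the tert-butyl member carries a tert-butyl group. The sulfine is the same molecule in both. Its C1 bears an isopropyl group and one hydrogen and is double-bonded to S7, and S7 is bonded to O6, with a positive formal charge on S7 and a negative one on O6. The partner in each case is a terminal alkyne, with C2 triple-bonded to C4 and a hydrogen on C4. Two bonds form in both reactions, C1-C2 and O6-C4. No bond breaks outright: C1-S7 drops to a single bond, and C2-C4 drops to a double bond. The changed group sits directly on C2, an atom that gains a bond. Each product is a neutral five-membered ring running C1, S7, O6, C4, C2, with sulfur and oxygen side by side and a double bond between C2 and C4. C1 is a stereocentre as drawn, and C4 keeps its hydrogen.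

For either member a barrier is the height above the separated molecules; every barrier below is an electronic energy at B3LYP-D3(BJ)/def2-SVP; each structure is the one optimised in the gas phase, and the solvent model is laid on it by a single point; which barrier is the lower is said only for gaps over 1.0 kcal/mol.

In the gas phase, the 2-pyridyl member has a barrier of 7.7 kcal/mol and the tert-butyl member one of 14.9 kcal/mol; between the two lies a gap of 7.2 kcal/mol, the 2-pyridyl member being the lower.

For the 2-pyridyl member the barrier in a conductor-like polarizable continuum model of acetonitrile is 11.8 kcal/mol, for the tert-butyl member it is 18.0 kcal/mol, a gap of 6.2 kcal/mol with the 2-pyridyl member as the lower.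

Between the gas phase and the conductor-like model of acetonitrile the two barriers move by +4.1 kcal/mol (the 2-pyridyl member) and +3.1 kcal/mol (the tert-butyl member); with its sign, as the tert-butyl member's barrier less the 2-pyridyl member's, the gap reads +7.2 kcal/mol and then +6.2 kcal/mol: a move of 1.0 kcal/mol.

Over 562 counted pairs, made of 457 reactions of this class, a single barrier moves by a median of 3.0 kcal/mol, the gap of a pair by a median of 0.4 kcal/mol, signs left aside; eight of ten gaps keep within 1.0 kcal/mol; of the 276 pairs whose gap is called in the gas phase, the order is kept in the conductor-like model of acetonitrile by 221, turned round by 1 and too close to call for 54; the count holds this pair too.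

For a further pair of this class, the gap in the conductor-like model of acetonitrile is estimated as the gap in the gas phase, plus or minus 1.0 kcal/mol in eight cases of ten; a barrier by itself moves by 3.0 kcal/mol in the median, at least twice as far as a gap (0.4 kcal/mol); the 1.0 kcal/mol comes from the spread of the gaps' moves and holds nothing of the error of the continuum model.

The gap of this pair moves by 1.0 kcal/mol, which lies within the 1.0 kcal/mol of eight in ten; the 2-pyridyl member has the lower barrier in the gas phase and in the conductor-like model of acetonitrile alike: the order holds.

How often such an estimate holds was counted on some computed cases of the class; for further cases it may hold less often.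

A basis as small as def2-SVP describes oxidised sulfur poorly. Outside that comparison, on the same geometries, the more reliable ωB97M-V/def2-TZVP gives gas-phase barriers of 19.4 kcal/mol for the 2-pyridyl member and 25.9 kcal/mol for the tert-butyl member.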